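`C1CC1[N+:6](=[CH2:8])[O-:7].C[C:9]([N+](=O)[O-])=[CH2:2]`

C8-C9 and O7-C2 are the two bonds to be made in `C1CC1[N+:6](=[CH2:8])[O-:7].C[C:9]([N+](=O)[O-])=[CH2:2]>>C[C@@:9]1([N+](=O)[O-])[CH2:8][N:6](C2CC2)[O:7][CH2:2]1`, and none has to be broken outright.

The step drawn here, read from left to right, is a 1,3-dipolar cycloaddition of a nitrone to an alkene.

What does each molecule bring to these bonds? The nitrone `[CH2:8]=[N+:6]([O-:7])C1CC1` has its carbon C8 as an unsubstituted methylene end, double-bonded to N6. N6 bears the formal positive charge and a cyclopropyl group, and O7, on N6, bears the formal negative charge. The alkene `[CH2:2]=[C:9](C)[N+](=O)[O-]` has a methylene end at C2. Its other alkene carbon, C9, bears a methyl group and a nitro group.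

Which drawn double bonds give way? C8-N6 drops to a single bond, and C9-C2 drops to a single bond.

What is new in the product `C[C@:9]1([N+](=O)[O-])[CH2:2][O:7][N:6](C2CC2)[CH2:8]1`? It has a five-membered ring, closed by the two new bonds. C9 is now a ring carbon that keeps its methyl and nitro groups, and N6 is a neutral ring nitrogen that keeps its cyclopropyl group.

One level throughout, B3LYP-D3(BJ)/def2-SVP, gas phase, geometries and harmonic frequencies included; in this class two molecules meet at the saddle point; each barrier is taken from the separated molecules. The energy that vibrations keep at absolute zero, the zero-point energy, differs between starting point and saddle point: that difference is added to the electronic barrier. This step's barrier goes from 4.0 kcal/mol in electronic energy to 5.8 kcal/mol with zero-point energy: by +1.8 kcal/mol. 319 steps of the class are counted: their median correction is +1.6 kcal/mol, and four of five run from +1.2 kcal/mol to +1.9 kcal/mol; this step's correction lies inside that range. Adding 1.6 kcal/mol to the electronic barrier of each of these steps gave the one with zero-point energy to within 0.4 kcal/mol in at least four cases in five: the margin to keep. The rule's answer for this step is 5.6 kcal/mol, the calculated barrier 5.8 kcal/mol; they part by 0.2 kcal/mol: inside the margin. This step's numbers are for its exo transition state.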